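The forecaster worked from the drawn structures, from the list of bonds that change and from the named level and medium; it saw no number of the calculation, neither an energy nor a distance nor a charge. The step as drawn is `CC(=O)c1ccc([C:3](=[O:8])/[CH:1]=[C:4](/C)[O:9][SiH3:6])cc1>>CC(=O)c1ccc(/[C:3]([O:8][SiH3:6])=[CH:1]/[C:4](C)=[O:9])cc1`.

The step drawn here, read from left to right, is a 1,5-shift of a silyl group between the two oxygens of a silyl enol ether of a 1,3-dicarbonyl compound.

On the left side the silyl group sits on O9, and O9 is joined to C4, which also bears a methyl group. C4 is double-bonded to C1, C1 is joined to C3, and C3 carries the carbonyl oxygen O8 and a benzene ring. That ring bears an acetyl group para to C3, and this group is drawn alike on both sides. On the right side the silyl group sits on O8, C3 is double-bonded to C1, and C4 and O9 form a ketone. For silicon, O8-Si6 forms and O9-Si6 breaks. In the chain, C3-C1 rises to a double bond, C1-C4 drops to a single bond, C4-O9 rises to a double bond and O8-C3 drops to a single bond.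

From these structures the forecaster pictured silicon bridging both oxygens at the transition state, with both oxygen-silicon bonds long and partly formed. The forecaster reasoned that this shift should be easy, because silicon could expand its coordination and the conjugated backbone would hold the two oxygens near each other. It expected no penalty from the small silyl group. The forecaster concluded that the barrier would reflect that ease. The forecaster thought that the para-acetyl group would make O8 less electron-rich than a plain alkyl ketone oxygen, which would weaken its attraction to silicon. It reasoned that the forming O8-Si6 bond should therefore be a touch longer than the breaking O9-Si6 bond. The forecaster judged the step close to thermoneutral, and it concluded that the transition state should be central.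

The calculation can now speak, beginning with the energies. Energies are given in electronic energy at M06-2X/def2-TZVP//B3LYP-D3(BJ)/def2-SVP in the gas phase, unless something else is named, and a barrier is counted from the reactant at its lowest located minimum. For the balance between the two sides, the calculation arrives at a reaction energy in electronic energy between the separate, relaxed molecules of the two sides at M06-2X/def2-TZVP//B3LYP-D3(BJ)/def2-SVP in the gas phase that comes to -0.1 kcal/mol. Turning to the height of the step, the shift has a 5.0 kcal/mol barrier in electronic energy above the reactant at its lowest located minimum at M06-2X/def2-TZVP//B3LYP-D3(BJ)/def2-SVP in the gas phase. The blind forecast of 14.0 kcal/mol for the barrier in electronic energy above the reactant at its lowest located minimum at M06-2X/def2-TZVP//B3LYP-D3(BJ)/def2-SVP in the gas phase came out 9.0 kcal/mol too high.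

The geometry comes next, and silicon's contact with the departing oxygen is the natural place to begin. The optimised structures place O9-Si6 at 1.73 Å at the reactant end of the path and O9-Si6 at 1.89 Å at the transition state. The forecast of 1.90 Å for O9-Si6 came out 0.01 Å too long, which counts as a hit. On the side of the receiving oxygen, the path carries O8-Si6 at 1.73 Å at the product end of the path and O8-Si6 at 1.90 Å at the transition state. The forecast of 1.97 Å for O8-Si6 came out 0.07 Å too long, which counts as a hit. Side by side, O8-Si6 at the transition state, 1.90 Å, and O9-Si6, 1.89 Å, are about the same.

The electronic description of the saddle point needs its own convention. Charges are IAO charges and bond orders are Wiberg bond orders in the IAO basis, at B3LYP-D3(BJ)/def2-SVP. Silicon itself carries 0.87 e on Si6 at the reactant end of the path and 0.85 e on Si6 at the transition state. The oxygen that releases silicon shows -0.52 e on O9 at the reactant end of the path and -0.47 e on O9 at the transition state. The oxygen that receives silicon shows -0.45 e on O8 at the reactant end of the path and -0.47 e on O8 at the transition state.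

The bond orders cover every link of the reacting frame. The two silicon contacts show O8-Si6 with a bond order of 0.47 and O9-Si6 with a bond order of 0.48. Along the carbon chain, the computed values are C3-C1 with a bond order of 1.34 and C1-C4 with a bond order of 1.36. The two carbon-oxygen bonds stand at C4-O9 with a bond order of 1.39 and O8-C3 with a bond order of 1.37.

The position of the saddle point on the path remains as the last question. Measured along the path, O8-Si6 stands at 59% of its change in bond order, and O9-Si6 stands at 39% of its change in bond order. The two forming and breaking bonds have made 49% of their change in bond order on average. The blind forecast that the transition state would be central holds: the transition state is central.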